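I start where the forecaster started: a methyl group that should leave a chain of three nitrogens as methane. Let me set the structures down. The reactant is `O=C[NH:1][NH:3][NH:5][CH3:2]`. The formyl group sits on N1, and N1 also carries H1. N1 is bonded to N3, N3 to N5, and N5 carries the methyl carbon C2. The products are methane, `[CH4:2]`, and the chain fragment `[H]/[N:5]=[NH+:3]\[N:1]=C/[O-]`.

What has to happen? C2-H1 forms. C2-N5 breaks. N1-H1 breaks. The reacting atoms N1, N3, N5, C2 and H1 form a ring of five atoms at the transition state. That much I read from the drawing.

Now the forecast. The forecaster reasoned that H1 would have to travel across the nitrogen chain to reach the methyl carbon. It reasoned that the electrons of the breaking carbon-nitrogen bond would be pushed back into the chain. The charge on the chain was expected to be relayed through N1 onto the formyl oxygen. To the forecaster that relay was the only stabilising feature. The forecaster judged the carbon-nitrogen bond strong and not polarised toward heterolysis. It reasoned that a charge-separated product with no medium around it would be costly. It thought a hydrogen shift between two atoms of different electronegativity would be demanding. The forecaster therefore expected a demanding climb. It also expected the carbon-nitrogen bond to be almost gone while the new carbon-hydrogen bond was still immature. The forecaster concluded that the transition state would lie late, and it pictured the saddle point as closer to the fragments than to the intact chain. The forming bond to carbon should then already be fairly short. The breaking bond to nitrogen should be stretched past its resting value, and the hydrogen was expected to be past the midpoint of its transfer.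

Now I go through the calculation, geometry first. I take the hydrogen's new partner. The optimised saddle point has C2-H1 measuring 1.56 Å at the transition state, against C2-H1 measuring 1.10 Å at the product end of the path. On that distance, the blind forecast of 1.45 Å for C2-H1 at the transition state was 0.11 Å too short, which counts as a hit.

Next, the hydrogen's old partner. I find N1-H1 measuring 1.02 Å at the reactant end of the path, and the saddle point shows N1-H1 measuring 1.20 Å at the transition state. The forecast of 1.35 Å for N1-H1 was 0.15 Å too long, which counts as a hit.

The methyl carbon's link to the chain is left. It starts with C2-N5 measuring 1.46 Å at the reactant end of the path and reaches C2-N5 measuring 2.31 Å at the transition state. The saddle point carries a single imaginary frequency of 1232i cm-1. Which atoms move in that mode? Of the stretching of the three forming and breaking bonds in the imaginary mode, C2-H1 makes up 60%, and of the stretching of the three forming and breaking bonds in the imaginary mode, N1-H1 makes up 39%. For the third bond, of the stretching of the three forming and breaking bonds in the imaginary mode, C2-N5 makes up 1%.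

Now the energy. I fix the convention once: barriers are counted from the minimum at the reactant end of the path; unless something else is named they are given in electronic energy, in the gas phase, at M06-2X/def2-TZVP//B3LYP-D3(BJ)/def2-SVP. How high is the climb, and how does it depend on the method? The geometry level itself yields a 68.5 kcal/mol barrier in electronic energy above the minimum at the reactant end of the path at B3LYP-D3(BJ)/def2-SVP in the gas phase. A second functional on the same structures has a 75.1 kcal/mol barrier in electronic energy above the minimum at the reactant end of the path at ωB97M-V/def2-TZVP//B3LYP-D3(BJ)/def2-SVP in the gas phase. The reference value is a 77.0 kcal/mol barrier in electronic energy above the minimum at the reactant end of the path at M06-2X/def2-TZVP//B3LYP-D3(BJ)/def2-SVP in the gas phase. As for the height, the blind forecast of 68.0 kcal/mol for the barrier in electronic energy above the minimum at the reactant end of the path at M06-2X/def2-TZVP//B3LYP-D3(BJ)/def2-SVP in the gas phase was 9.0 kcal/mol too low. The fragments end at a reaction energy of 16.5 kcal/mol in electronic energy between the minima at the two ends of the path at M06-2X/def2-TZVP//B3LYP-D3(BJ)/def2-SVP in the gas phase.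

How far have the bonds come at the top? One more convention: by bond order is meant the Wiberg bond order in the IAO basis, by charge the IAO charge, at B3LYP-D3(BJ)/def2-SVP. I go bond by bond. C2-N5 has made 58% of its change in bond order at the transition state. N1-H1 has made 36% of its change in bond order. C2-H1 has made 35% of its change in bond order. So the hydrogen is still short of the midpoint of its transfer, not past it as the forecaster expected. In bond orders, the bond order of N1-H1 at the transition state, 0.57, is larger than that of C2-N5, 0.43. The nitrogen chain answers with an N3-N5 bond order of 1.40 at the transition state and an N3-N1 bond order of 1.09. I also check the methyl carbon's charge: a charge of -0.29 e on C2 at the reactant end of the path, then a charge of -0.59 e on C2 at the transition state. I commit to one overall figure: on average the three forming and breaking bonds stand at 43% of their change in bond order. Where the saddle point sits on the path is the remaining question: the blind forecast that the transition state would be late does not hold: the transition state is central.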